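The question is which bonds are new on the product side of this step between a bromine-bearing ketene and an aldehyde, and what the drawn structures carry at the reacting atoms. In the ketene `O=[C:9]=[CH:2]Br`, C2 carries a bromine atom and a hydrogen atom and is double-bonded to C9, whose second double bond runs to an unlabelled oxygen atom. In the aldehyde `CC(C)(C)C[CH:4]=[O:8]`, C4 carries a hydrogen atom and a methylene group, that methylene group is attached to a carbon bearing three methyl groups, and O8 is the carbonyl oxygen on C4. The product side holds one molecule, `CC(C)(C)C[C@@H:4]1[C@@H:2](Br)[C:9](=O)[O:8]1`. The step drawn here, read from left to right, is a [2+2] cycloaddition of a ketene with a carbonyl compound to a beta-lactone. The new bonds are C2-C4 and C9-O8. C2-C9 drops to a single bond, and C4-O8 drops to a single bond. Each reactant gives two atoms to the four-membered ring of the product, C2 and C9 from the ketene, C4 and O8 from the aldehyde. C9 is a carbonyl carbon in the product, with its unlabelled oxygen outside the ring. In the product, C2 and C4 are stereocentres as drawn, and each keeps its hydrogen atom.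

The comparison is of electronic energies in the gas phase; the geometries come from B3LYP-D3(BJ)/def2-SVP and stay the same at both levels; each reaction energy is taken between the separate, relaxed molecules of the two sides. This step's reaction energy reads -36.4 kcal/mol at M06-2X/def2-TZVP and -37.9 kcal/mol at ωB97M-V/def2-TZVP: the reaction energy shifts by -1.5 kcal/mol. Over 383 counted steps of this class, the same change of level shifts the reaction energy by -1.7 kcal/mol in the median, by -2.2 kcal/mol to -1.2 kcal/mol in eight of ten; this step is among those counted and lies inside that span. For a further step in this class, the reaction energy at ωB97M-V/def2-TZVP is estimated as the one at M06-2X/def2-TZVP less 1.7 kcal/mol, usually to within 0.5 kcal/mol (how far that span reaches from its median); the margin is on the shift between the two levels alone, not on how accurate either level is. This step by the rule: -36.4 kcal/mol less 1.7 kcal/mol comes to -38.1 kcal/mol; the value computed at ωB97M-V/def2-TZVP is -37.9 kcal/mol; the difference, 0.2 kcal/mol, is inside the margin.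

How often such an estimate holds was counted on some computed cases of the class; for further cases it may hold less often.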